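`C[C:9](C)=[C:7]=O.c1csc([C:3]#[CH:2])c1>>C[C:9]1(C)[C:7](=O)[C:3](c2cccs2)=[CH:2]1`

`C[C:9](C)=[C:7]=O.C[Si](C)(C)[C:3]#[CH:2]>>C[Si](C)(C)[C:3]1=[CH:2][C:9](C)(C)[C:7]1=O`

The pair shown is made of two reactions of a single class: from left to right as drawn, a [2+2] cycloaddition of a ketene with an alkyne to a cyclobutenone each time.

In both the 2-thienyl member and the trimethylsilyl member, the left-hand side holds the same ketene: C9 carries two methyl groups and is double-bonded to C7, and C7 is double-bonded to oxygen. Beside it stands a terminal alkyne, with a triple bond between C3 and C2 and a hydrogen on C2. The right-hand side of each reaction is one molecule, a cyclobutenone with a four-membered ring. Its ring joins C9, C7, C3 and C2 in that sequence, and the oxygen stands on C7. The new bonds on the right-hand side are C9-C2 and C7-C3. C9-C7 drops to a single bond. C3-C2, triple on the left-hand side, is a double bond on the right-hand side. The one group that is changed is the substituent on C3: a 2-thienyl ring, bound through a ring carbon next to sulfur, in the 2-thienyl member, and a trimethylsilyl group, bound through silicon, in the trimethylsilyl member. On the left-hand side this group sits directly on C3, an alkyne carbon whose bonds change. On the right-hand side it sits directly on C3 again, a ring carbon bonded to C7 and double-bonded to C2.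

Neither the kind of energy nor the level changes: each number is an electronic reaction energy at B3LYP-D3(BJ)/def2-SVP; a reaction energy is, for both members, the difference between the separate, relaxed molecules of the two sides, left-hand side subtracted from right-hand side; the structures of reactants and products were optimised once, in the gas phase, and both media use them; two reaction energies within 1.0 kcal/mol of each other are too close to call; otherwise the more negative one is named as the lower. The 2-thienyl member has a reaction energy of -47.6 kcal/mol in the gas phase, the trimethylsilyl member one of -39.8 kcal/mol; the two differ by 7.8 kcal/mol, with the 2-thienyl member the lower. In a conductor-like polarizable continuum model of toluene, -47.3 kcal/mol is computed as the reaction energy of the 2-thienyl member, -39.4 kcal/mol as that of the trimethylsilyl member: the 2-thienyl member is lower in reaction energy by 7.9 kcal/mol. The difference, the trimethylsilyl member's reaction energy less the 2-thienyl member's, is what a formal exchange would cost or give: the trimethylsilyl member's reaction forwards together with the 2-thienyl member's backwards. On going from the gas phase to the conductor-like model of toluene the reaction energy of the 2-thienyl member shifts by +0.3 kcal/mol, the one of the trimethylsilyl member by +0.4 kcal/mol; the difference was +7.8 kcal/mol and becomes +7.9 kcal/mol: a change of 0.1 kcal/mol. For this class the count runs over 63 pairs, which draw on 55 reactions: a reaction energy shifts by 0.5 kcal/mol in the median, a difference by 0.3 kcal/mol (sizes only); eight in ten differences change by 0.9 kcal/mol at most; 57 pairs can be ranked in the gas phase, and in the conductor-like model of toluene the ranking is unchanged in 54, reversed in none and lost, as too close, in 3; that count includes this pair. In the case of one more pair from this class, carry the difference in the gas phase over unchanged; eight times out of ten the difference in the conductor-like model of toluene lies within 0.9 kcal/mol of that; in 54 of the 57 ranked pairs the lower member stays the same; for a single reaction energy the median shift is 0.5 kcal/mol, above the difference's 0.3 kcal/mol yet under two times that; the accuracy of the continuum model is not what these counts test. Held against that rule, this pair's difference changes by 0.1 kcal/mol, within the rule's 0.9 kcal/mol; the 2-thienyl member stays the lower member, in the gas phase and in the conductor-like model of toluene.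

How often such an estimate holds was counted on some computed cases of the class; for further cases it may hold less often.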